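Question: describe the step `F[C:6]F.COC(=O)[C:9]1=[CH:5]CCC1=O>>COC(=O)[C@@:9]12C(=O)CC[C@@H:5]1[C:6]2(F)F` along its path, from the reactant end towards the product end.

Answer: two bonds have to be made, C6-C9 and C6-C5, and no bond is drawn as broken. The bond C9-C5 drops to a single bond. In `F[C:6]F`, C6 is bonded to the two fluorine atoms and to nothing else. In `COC(=O)[C:9]1=[CH:5]CCC1=O`, C9 and C5 are the two ends of the ring double bond. C9 bears the ester group and is bonded to the ring ketone carbon; C5 bears one hydrogen and is bonded to a methylene group. The ring of this molecule has five atoms. In `COC(=O)[C@@:9]12C(=O)CC[C@@H:5]1[C:6]2(F)F`, C6 is bonded to C9 and to C5 and carries both fluorine atoms, and C9 is bonded to four carbons. This drawn product holds a three-membered ring fused to the five-membered ring. No atom is lost: every atom of the two reactants stands in the product. The carbon-oxygen double bonds of the ester group and of the ring ketone are drawn alike on both sides.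

As drawn, from left to right, this step is an addition of a singlet carbene to an alkene (cyclopropanation).

For the energies that come next, unless something else is named, an energy here is an electronic energy at B3LYP-D3(BJ)/def2-SVP in the gas phase and a barrier is counted from the complex of the two partners. For the bonds, the bond orders are of Wiberg's kind, in the IAO basis. The atoms to watch are C6, C9 and C5, with C6-C9 and C6-C5 as the two distances. Once 1% of the stretch of the path in which the bonds change lies behind, the electronic energy at B3LYP-D3(BJ)/def2-SVP in the gas phase has come to 1.4 kcal/mol above the complex of the two partners; C6-C9 measures 2.95 Å (bond order 0.06), C6-C5 measures 2.57 Å (0.08).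

Where does the transition state lie? The transition state is reached at 31% of the stretch of the path in which the bonds change. Is that place early or late? Early or late is judged here by the bond orders: on average the two forming bonds have come 31% of their way at the transition state (early under 40%, late over 60%), which makes it early; the place on the way, in per cent of the stretch, is a second measure. How high does the energy stand there? The calculation gives a barrier that comes to 4.5 kcal/mol in electronic energy above the complex of the two partners at B3LYP-D3(BJ)/def2-SVP in the gas phase. Beside it stands a barrier that comes to 10.3 kcal/mol in electronic energy above the complex of the two partners at ωB97M-V/def2-TZVP//B3LYP-D3(BJ)/def2-SVP in the gas phase.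

Do C6-C5 and C6-C9 change together or one after the other? Along the path C6-C5 changes before C6-C9. At what points of the stretch is each of them half changed? C6-C5 is half changed at 37% of the stretch of the path in which the bonds change, and C6-C9 is half changed at 67% of that stretch. The path has a single stage.

What do C6-C9 and C6-C5 look like further along the stretch? Once 76% of the stretch of the path in which the bonds change lies behind, the electronic energy at B3LYP-D3(BJ)/def2-SVP in the gas phase has come to 19.7 kcal/mol below the complex of the two partners; C6-C9 measures 2.06 Å (bond order 0.51), C6-C5 measures 1.48 Å (1.02). The point at 76% of that stretch is not the path's end: its energy stands 25.4 kcal/mol above the minimum at the product end of the path. The step has a reaction energy of -45.1 kcal/mol in electronic energy between the minima at the two ends of the path at B3LYP-D3(BJ)/def2-SVP in the gas phase.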